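`[H]/[N:5]=[CH:7]\CN.C[CH:2](C)[CH3:1]`

An aminomethyl group and one hydrogen stand on C7 of the imine, one hydrogen stands on its partner N5, and two methyl groups and H2 stand on C2 of the alkane, whose neighbour C1 is a third methyl carbon bearing H1: `[H]/[N:5]=[CH:7]\CN.C[CH:2](C)[CH3:1]>>C[C:2](C)=[CH2:1].NC[CH2:7][NH2:5]`. The steps of one class all share one pattern of changing bonds between the same elements; in this step a carbon-hydrogen bond forms, a hydrogen-nitrogen bond forms, two carbon-hydrogen bonds break, a carbon-carbon single bond becomes a double bond and a carbon-nitrogen double bond becomes a single bond; the members are steps that start from two molecules, taken from a public data set and computed anew. The class takes in which changing bonds share an atom and leaves out all else in a structure; in size the members go up to 9 non-hydrogen atoms. The imine `[H]/[N:5]=[CH:7]\CN` is the imine of aminoacetaldehyde and the alkane `C[CH:2](C)[CH3:1]` is isobutane; neither carries a formal charge. The alkane gives up two hydrogens, one from each of two neighbouring carbons, and the imine takes up one at each end of its double bond. C2-H2 breaks and H2-C7 forms on one side; C1-H1 breaks and H1-N5 forms on the other. C7-N5 drops to a single bond and C2-C1 rises to a double bond. At the saddle point the reacting atoms C2, H2, C7, N5, H1 and C1 form a ring of six atoms. The products are isobutene `[CH2:1]=[C:2](C)C`, with C2 and C1 as its alkene carbons, and ethylenediamine `NC[CH2:7][NH2:5]`, in which C7 now bears two hydrogens as a methylene carbon and N5 bears two hydrogens as a new amino group. Measured from the separated molecules, the two barriers share one level, B3LYP-D3(BJ)/def2-SVP, which also gave geometries and harmonic frequencies; each gas counts as ideal, 1 atm, 298.15 K; in this class two molecules meet at the saddle point. From electronic to Gibbs free energy a barrier adds three changes: zero-point energy, thermal enthalpy, and entropy times minus the temperature. This step has an electronic barrier of 42.6 kcal/mol; in free energy it stands at 50.3 kcal/mol: a correction of +7.7 kcal/mol. Two molecules become one unit at the saddle point, so free motion turns into vibration: the entropy term alone comes to +12.0 kcal/mol. Among 43 steps of this class the correction runs from +7.4 kcal/mol to +9.4 kcal/mol in four cases of five, with +8.6 kcal/mol as its median; the step told here lies inside that range. For a further step of the class: its electronic barrier plus 8.6 kcal/mol, margin 1.2 kcal/mol: enough in at least four of five counted steps. Applied here the rule yields 51.2 kcal/mol, the calculation 50.3 kcal/mol; that leaves 0.9 kcal/mol, which is inside the margin. With the geometries unchanged, a better level, ωB97M-V/def2-TZVP, gives this step an electronic barrier of 52.2 kcal/mol.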